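`CCC(=O)c1cn[c:7]([N:5]=[N+:6]=[N-:4])[n:2]c1`

One new bond has to be made, N2-N4, which joins the terminal nitrogen of the azido group to a ring nitrogen; no bond has to be broken outright, and C7-N5, drawn single in the reactant, gains double-bond character. The starting molecule, `CCC(=O)c1cnc(N=[N+]=[N-])nc1`, is built on a six-membered ring of four carbon atoms and two nitrogen atoms, and that ring bears an azido group and a propanoyl group. In the labelled structure, `CCC(=O)c1cn[c:7]([N:5]=[N+:6]=[N-:4])[n:2]c1`, the azido group is attached through N5 to the ring carbon C7. The chain runs from C7 through N5 and N6 to the terminal N4. N5 is doubly bonded to N6, N6 is doubly bonded to N4, and the drawing places a positive formal charge on N6 and a negative one on N4. C7 stands between two ring nitrogen atoms: one is N2, and the other carries no label. The propanoyl group, an ethyl chain on a carbonyl carbon, is bonded to the ring carbon across the ring from C7, and each of the two ring carbons beside that position bears a hydrogen atom.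

The product, `CCC(=O)c1cnc2nnnn2c1`, is an isomer of the reactant, with no atom gained or lost. It holds a new five-membered ring of four nitrogen atoms and one carbon atom, fused to the original six-membered ring. In `CCC(=O)c1cn[c:7]2[n:5][n:6][n:4][n:2]2c1` the new ring runs C7, N5, N6, N4, N2 and back to C7, and the two rings share the bond between C7 and N2. N2 now has three neighbours: C7, N4 and a ring carbon bearing hydrogen. The drawn product carries no formal charges. The propanoyl group stays on the same ring carbon, across the six-membered ring from C7, and its own bonds are unchanged.

38 reactions that we have computed ourselves make up a card of this reaction's class: each, as drawn, an azide-tetrazole ring closure, each with a path that joins its two ends; all of them start from a 2-azidopyrimidine with a group at position 5. The level is ωB97M-V/def2-TZVP//B3LYP-D3(BJ)/def2-SVP in the gas phase, the energies are electronic, and a barrier counts from the minimum at the reactant end of the path. Eight of ten barriers of the card lie between 23.9 kcal/mol and 24.5 kcal/mol; the median is 24.2 kcal/mol. The card's test on itself: each member is left out in turn and given the median of the others; the mean absolute error is 0.2 kcal/mol, and 100% of the estimates lie within two kcal/mol. Left out in its turn, this reaction is given 24.2 kcal/mol. The barrier from the calculation itself is 23.9 kcal/mol. Against the card's middle eight tenths this barrier lies at the span's lower edge. At 0.3 kcal/mol too high, the estimate's miss is about as large as the card's mean error of 0.2 kcal/mol. At the saddle point, for N2-N4 eight of ten of the card's reactions have 1.93 Å to 1.94 Å, the card estimates 1.93 Å, and the calculation gives 1.94 Å. Judged by how far the bond changes have come, the transition state is early.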